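At the reactant end of the path every bond stands as on the left of this drawing: `C=C/[CH:7]=[N+:4](/C)[CH2-:1].CCO[C:5]#[CH:8]>>C=C[C@@H:7]1[N:4](C)[CH2:1][CH:8]=[C:5]1OCC`.

The labelled atoms C7, N4 and C1 form a chain of three atoms in the left-hand molecule. C7 carries a vinyl group and one hydrogen, and a double bond joins it to N4. N4 carries a methyl group and a formal positive charge, and a single bond links it to C1, a methylene end with a formal negative charge. The other molecule is an alkyne: C5 and C8 share a triple bond, C5 carries an ethoxy group, and C8 carries one hydrogen.

On the right, C7 is bonded to C5 and C1 is bonded to C8, so the chain and the two alkyne carbons have closed into a ring of five atoms: C7, N4, C1, C8 and C5. Two bonds form, C7-C5 and C1-C8. C7-N4 drops to a single bond. C5-C8, triple on the left, stands as a double bond on the right. The vinyl group stays on C7, the ethoxy group stays on C5, and N4 keeps its methyl group. The formal charges on N4 and C1 are gone from the drawing.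

The step drawn here, read from left to right, is a 1,3-dipolar cycloaddition of an azomethine ylide to an alkyne.

The level is B3LYP-D3(BJ)/def2-SVP in the gas phase, the energies are given in electronic energy and a barrier is counted from the complex of the two partners, unless something else is named. Charges are IAO charges and bond orders are Wiberg bond orders in the IAO basis.

Two pairs of atoms are the ones to watch: C7 with C5, and C1 with C8. On the left, each pair is divided between the two molecules. How far apart do these atoms stand on the climb, and what energy goes with that? The point at 25% of the stretch of the path in which the bonds change has an electronic energy at B3LYP-D3(BJ)/def2-SVP in the gas phase of 5.7 kcal/mol above the complex of the two partners, with 2.46 Å for C7-C5 (bond order 0.16), 2.52 Å for C1-C8 (0.19).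

Where does the transition state lie? The transition state lies at 27% of the stretch of the path in which the bonds change. Judged by how far the bond changes have come at the transition state, 19% on average (under 40% early, over 60% late), the transition state is early; the per cent of the stretch says where it lies on the way, which is another measure. The path runs in one stage.

How high is the barrier? The calculation gives a barrier that comes to 5.7 kcal/mol in electronic energy above the complex of the two partners at B3LYP-D3(BJ)/def2-SVP in the gas phase. Beside it stands a barrier that comes to 5.8 kcal/mol in electronic energy above the complex of the two partners at ωB97M-V/def2-TZVP//B3LYP-D3(BJ)/def2-SVP in the gas phase.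

Back to C7-C5 and C1-C8, the two new bonds of the ring. What lengths and bond orders do they reach once the stretch has run its course? The point at 100% of the stretch of the path in which the bonds change has an electronic energy at B3LYP-D3(BJ)/def2-SVP in the gas phase of 63.7 kcal/mol below the complex of the two partners, with 1.58 Å for C7-C5 (bond order 0.92), 1.60 Å for C1-C8 (0.97).

At 100% of that stretch the path is not yet at its end: the energy there lies 15.8 kcal/mol above the minimum at the product end of the path. The step as a whole has a reaction energy that comes to -79.5 kcal/mol in electronic energy between the minima at the two ends of the path at B3LYP-D3(BJ)/def2-SVP in the gas phase.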